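`CC/[C:8]([CH3:1])=[CH:5]/[CH:2]=[O:6]>>CC[C:8](=[CH2:1])/[CH:5]=[CH:2]\[OH:6]`

`Fc1cccc(/[C:8]([CH3:1])=[CH:5]/[CH:2]=[O:6])c1>>Fc1cccc([C:8](=[CH2:1])/[CH:5]=[CH:2]\[OH:6])c1`

One class holds both reactions shown: taken from left to right as drawn, either one is a [1,5] sigmatropic shift of hydrogen from a methyl group, cis to the carbonyl group, to the oxygen of an enone or enal, giving a dienol.

The two reactions differ in one group, the one on C8: an ethyl group in the ethyl member, a 3-fluorophenyl group in the 3-fluorophenyl member. The left-hand side of each member is an enal: C2 is the aldehyde carbon, double-bonded to O6 and joined to C5; C5 is double-bonded to C8; and C8 also carries the methyl carbon C1, one of whose hydrogens is H1. The right-hand side of each member is a dienol with a methylene end at C1 and a hydroxyl group at O6. The bond changes are the same in both members. H1-O6 forms. H1-C1 breaks. C1-C8 rises to a double bond. C5-C2 rises to a double bond. C8-C5 drops to a single bond. C2-O6 drops to a single bond. On both sides the varied group stands directly on C8, an atom whose bonds change, and next to C1 and C5. Its point of attachment is three bonds from O6, through C5 and C2. In the 3-fluorophenyl member the fluorine stands meta to the ring carbon bonded to C8.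

Which member has the lower, that is the more negative, reaction energy is said only for differences above 1.0 kcal/mol; for both members the reaction energy is taken between the reactant and the product, each at its lowest located minimum, right-hand side less left-hand side; at neither level is a structure relaxed again: reactants and products stand as optimised at B3LYP-D3(BJ)/def2-SVP; what is compared throughout is the electronic reaction energy in the gas phase.

Taken at B3LYP/def2-SVP, the reaction energy is 11.0 kcal/mol in the ethyl member's case and 10.2 kcal/mol in the 3-fluorophenyl member's; neither is named as the lower, since 0.8 kcal/mol is too close to call.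

The ethyl member has a reaction energy of 10.7 kcal/mol at B3LYP-D3(BJ)/def2-SVP, the 3-fluorophenyl member one of 8.9 kcal/mol; the 3-fluorophenyl member's reaction energy is the lower of the two, by 1.8 kcal/mol.

The difference, the 3-fluorophenyl member's reaction energy less the ethyl member's, is itself a reaction energy: that of a formal exchange, the 3-fluorophenyl member's reaction run forwards and the ethyl member's run backwards.

Between B3LYP/def2-SVP and B3LYP-D3(BJ)/def2-SVP the shifts in reaction energy are -0.3 kcal/mol for the ethyl member, -1.3 kcal/mol for the 3-fluorophenyl member; the difference reads -0.8 kcal/mol at B3LYP/def2-SVP and -1.8 kcal/mol at B3LYP-D3(BJ)/def2-SVP and so changes by 1.0 kcal/mol.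

From 67 reactions of this class 75 pairs were formed and counted: the median sizes are 0.4 kcal/mol for the shift of a reaction energy and 0.4 kcal/mol for the change of a difference; in eight pairs out of ten the change stays at 1.0 kcal/mol or less; 49 pairs can be ranked at B3LYP/def2-SVP, and at B3LYP-D3(BJ)/def2-SVP the ranking is unchanged in 34, reversed in none and lost, as too close, in 15; this pair was itself counted.

Looking ahead to the next pair of this class, the difference at B3LYP/def2-SVP serves as the estimate at B3LYP-D3(BJ)/def2-SVP, to within 1.0 kcal/mol eight times out of ten; in 34 of the 49 ranked pairs the lower member stays the same; in this class one reaction energy alone shifts no more than a difference changes: 0.4 kcal/mol against 0.4 kcal/mol in the median; the accuracy of either level is not what these counts test.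

In this pair the difference changes by 1.0 kcal/mol, within the rule's 1.0 kcal/mol; at B3LYP/def2-SVP no lower member can be named, while at B3LYP-D3(BJ)/def2-SVP the 3-fluorophenyl member lies lower.

How often such an estimate holds was counted on some computed cases of the class; for further cases it may hold less often.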